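Let us take this case slowly, starting with nothing but the drawings. One partner is `C[C:1](C)=[N+:8]=[N-:9]`. Its carbon C1 carries two methyl groups and is drawn with a double bond to N8, which bears the formal positive charge; the end nitrogen N9 bears the formal negative charge. The other partner is `[CH2:6]=[C:4](C)CO`. Its alkene carbon C4 carries a methyl group and a hydroxymethyl group, while C6 is an unsubstituted methylene end. With labels on the reacting atoms the whole change is `C[C:1](C)=[N+:8]=[N-:9].C[C:4](CO)=[CH2:6]>>C[C:1]1(C)[N:8]=[N:9][C@@:4](C)(CO)[CH2:6]1`.

What must happen to reach `C[C:1]1(C)[CH2:6][C@:4](C)(CO)[N:9]=[N:8]1`? You can read it off atom by atom. C1-C6 forms. N9-C4 forms. The product is therefore a ring of five atoms, with the two nitrogens now joined by a double bond. Inside that ring C1-N8 drops to a single bond, and C6-C4 drops to a single bond as well. Note also which ends meet: the carbon with two methyl groups goes to the methylene end, and the end nitrogen goes to the alkene carbon that holds the methyl and hydroxymethyl groups.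

That leaves the questions the drawings cannot settle. How high is the climb? Where on the way does the transition state lie? Is there any resting place between the partners and the ring? And how far has each of the two new bonds come at a given point?

Two conventions before we walk the path. For the energies: unless something else is named, an energy here is an electronic energy at B3LYP-D3(BJ)/def2-SVP in the gas phase, and a barrier is counted from the complex of the two partners. For the bonds: the bond orders are of Wiberg's kind, in the IAO basis.

Now stand at the reactant end and look at the two gaps that have to close, from C1 to C6 and from N9 to C4. In the calculation, at 3% of the stretch of the path in which the bonds change the electronic energy at B3LYP-D3(BJ)/def2-SVP in the gas phase is 8.9 kcal/mol above the complex of the two partners, with C1-C6 at 2.61 Å (bond order 0.07), N9-C4 at 2.67 Å (0.05).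

Is there a stop along the way? As for the form of the profile, the path runs in one stage. Where is the top? Here the transition state comes at 35% of the stretch of the path in which the bonds change, and judged by how far the bond changes have come, the transition state is early. How high is it? The climb comes out as a barrier of 16.3 kcal/mol in electronic energy above the complex of the two partners at B3LYP-D3(BJ)/def2-SVP in the gas phase. On the same geometries the second method yields a barrier of 17.6 kcal/mol in electronic energy above the complex of the two partners at ωB97M-V/def2-TZVP//B3LYP-D3(BJ)/def2-SVP in the gas phase.

Next you want a marker for each new bond on its own. For the carbon-carbon contact, C1-C6 is half changed at 44% of the stretch of the path in which the bonds change. For the nitrogen-carbon contact, N9-C4 is half changed at 53% of that stretch.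

Finally move on past the top, toward the ring, and look once again at the same two distances and their bond orders, and at the sign of the energy. The computed path shows that at 76% of the stretch of the path in which the bonds change the electronic energy at B3LYP-D3(BJ)/def2-SVP in the gas phase is 6.8 kcal/mol below the complex of the two partners, with C1-C6 at 1.73 Å (bond order 0.87), N9-C4 at 1.96 Å (0.68).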